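In the azide `N#Cc1ccc([N:8]=[N+:5]=[N-:3])cc1`, the three nitrogen atoms form a chain. N8 stands at the substituted end and carries a benzene ring, and the ring position opposite N8 carries a cyano group. N5 is the central nitrogen and bears the formal positive charge. N3 is the terminal nitrogen; it bears the formal negative charge and has no further substituent. In the alkene `[CH2:7]=[C:2](C)S(C)(=O)=O`, the two atoms of the double bond are unlike. C2 carries a methyl group and a methylsulfonyl group, with the sulfur bonded directly to C2, whereas C7 is a methylene end with two hydrogens. The reaction as drawn is `N#Cc1ccc([N:8]=[N+:5]=[N-:3])cc1.CS(=O)(=O)[C:2](C)=[CH2:7]>>CS(=O)(=O)[C@:2]1(C)[N:8](c2ccc(C#N)cc2)[N:5]=[N:3][CH2:7]1`. The step drawn here, read from left to right, is a 1,3-dipolar cycloaddition of an azide to an alkene. Two bonds form, N8-C2 and N3-C7: the substituted nitrogen joins the carbon with the two groups, and the terminal nitrogen joins the methylene end. The product `C[C@:2]1(S(C)(=O)=O)[CH2:7][N:3]=[N:5][N:8]1c1ccc(C#N)cc1` therefore holds a five-membered ring. The ring runs C2, N8, N5, N3, C7 and back to C2. As drawn, N8-N5 drops to a single bond and C2-C7 drops to a single bond. In the product, C2 bears four non-hydrogen neighbours: the methyl carbon, the sulfur, N8 and C7. The benzene ring stays on N8, which in the ring is bonded to C2 and N5 as well. The bonds of the cyano group and of the methylsulfonyl group are drawn alike on both sides.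

By bond order is meant the Wiberg bond order in the IAO basis. The setting, unless another is named: electronic energy, B3LYP-D3(BJ)/def2-SVP, the gas phase, with a barrier measured from the complex of the two partners. The atoms to look at are N8 and C2, and N3 and C7. At 23% of the stretch of the path in which the bonds change, the electronic energy at B3LYP-D3(BJ)/def2-SVP in the gas phase is 16.1 kcal/mol above the complex of the two partners, with N8-C2 at 2.37 Å (bond order 0.13), N3-C7 at 2.27 Å (0.18). Where does the transition state lie? 45% of the stretch of the path in which the bonds change lies before the transition state. How far along in bond order do the forming bonds stand at the transition state? At the transition state the two forming bonds stand, on average, at 39% of their change in bond order; under 40% counts as early and over 60% as late, so it is early; the per cent of the stretch measures something else, the place on the way. How high does the saddle point stand? The climb comes out as a barrier of 20.5 kcal/mol above the complex of the two partners, in electronic energy at B3LYP-D3(BJ)/def2-SVP in the gas phase, and as a barrier of 24.7 kcal/mol above the complex of the two partners, in electronic energy at ωB97M-V/def2-TZVP//B3LYP-D3(BJ)/def2-SVP in the gas phase. The path runs in one stage. Attention then returns to N8-C2 and N3-C7. At 99% of the stretch of the path in which the bonds change, the electronic energy at B3LYP-D3(BJ)/def2-SVP in the gas phase is 5.5 kcal/mol below the complex of the two partners, with N8-C2 at 1.59 Å (bond order 0.89), N3-C7 at 1.48 Å (0.98). From the point at 99% of that stretch the energy has 9.4 kcal/mol yet to fall to the minimum at the product end of the path. The calculation finds a reaction energy of -14.9 kcal/mol between the minima at the two ends of the path, in electronic energy at B3LYP-D3(BJ)/def2-SVP in the gas phase.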